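The question is which bonds change in this one-molecule step and how high its barrier is. In `CN[C:3](=[O:2])[N:6](OC)[CH3:7]>>CN/[C:3]([O:2][CH3:7])=[N:6]\OC`, the carbonyl carbon C3 bears O2 as a double-bonded oxygen and a methylamino group, and its neighbour N6 bears a methoxy group and the methyl carbon C7. A carbon-oxygen bond forms, a carbon-nitrogen bond breaks, a carbon-nitrogen single bond becomes a double bond and a carbon-oxygen double bond becomes a single bond: this pattern the step shares with the other members of its class, steps that start from one molecule, all from two public data sets, all recomputed alike. In the steps of one class the same bonds change and the same ones share an atom; the members have at most 10 non-hydrogen atoms.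

The reactant is a urea with its two nitrogens on C3: the methylamino nitrogen carries a hydrogen and a methyl group, and N6 carries no hydrogen. O2 is the one oxygen on C3, and C7 has three hydrogens and N6 as its one heavy neighbour. The step carries this methyl group within the molecule, from nitrogen to oxygen. C7-N6 breaks and C7-O2 forms, N6-C3 rises to a double bond, and C3-O2 drops to a single bond. At the saddle point, the reacting atoms C3, O2, C7 and N6 form a ring of four atoms. The product, an isourea, is new in its methoxy group on C3, made of O2 and C7, and in its double bond from C3 to N6; N6, with C7 gone, bears its methoxy group and that double bond.

Both barriers are electronic energies in the gas phase, counted from the minimum at the reactant end of the path, on geometries from B3LYP-D3(BJ)/def2-SVP. This step's barrier reads 75.2 kcal/mol at B3LYP-D3(BJ)/def2-SVP and 76.9 kcal/mol at ωB97M-V/def2-TZVP, a move by +1.7 kcal/mol. For that change the class's median is -1.3 kcal/mol over 122 steps computed alike; eight of ten lie between -2.6 kcal/mol and +2.0 kcal/mol; this step lies inside that span. Here the allowance outweighs the class's median move, -1.3 kcal/mol; for a next step computed alike expect the barrier at ωB97M-V/def2-TZVP within 3.3 kcal/mol of its barrier at B3LYP-D3(BJ)/def2-SVP plus the class's median: it held in eight of ten or more of these steps. Taken as it is, this step's barrier at B3LYP-D3(BJ)/def2-SVP misses the one at ωB97M-V/def2-TZVP by 1.7 kcal/mol; with the median added it reads 73.9 kcal/mol and misses by 3.0 kcal/mol: within the allowance; on this step the median added makes the miss larger, not smaller. The 122 steps counted include this step.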